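`C/[C:2](C#N)=[N:1]/[CH:11]=[C:8](/C)N>>C[C:2]1(C#N)[N:1]=[CH:11][C:8]1(C)N` is the first reaction of the case discussed here, and `O[C:5](O)=[O:12].C/[CH:10]=[CH:3]\N>>C[CH:10]1[C:5](O)(O)[O:12][CH:3]1N` is the second reaction. Each equation ends in a ring of four atoms that its left-hand side lacks, and the two equations share no molecule.

The first reaction takes in a single molecule, `C/[C:2](C#N)=[N:1]/[CH:11]=[C:8](/C)N`. It is an open chain of four atoms, C2, N1, C11 and C8, with double bonds drawn between C2 and N1 and between C11 and C8, and with a single bond from N1 to C11. C2 bears a methyl group and a cyano group. C8 bears a methyl group and an amino group. C11 bears one hydrogen. The two ends of the chain, C2 and C8, are unbonded on the left-hand side. C2-C8 forms, and it is the one new bond of the equation. Nothing in the chain breaks. The three bonds of the chain change their drawn order: C2-N1 drops to a single bond, C11-N1 rises to a double bond, and C8-C11 drops to a single bond. The product is `C[C:2]1(C#N)[N:1]=[CH:11][C:8]1(C)N`, a four-membered ring. In it C2 and C8 are neighbours, each with four single bonds. Each keeps its methyl group, C2 keeps its cyano group and C8 its amino group. The one double bond left in the ring lies between N1 and C11. The triple bond of the cyano group is drawn alike on both sides.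

All barriers here stand at ωB97M-V/def2-TZVP on geometries from B3LYP-D3(BJ)/def2-SVP in the gas phase; the first reaction's barriers are counted from the minimum at the reactant end of the path, the second's from the separated molecules. Zero-point and thermal terms come from a frequency calculation at B3LYP-D3(BJ)/def2-SVP, at 298.15 K. The barrier of the first reaction, kind by kind, in kcal/mol: 41.0 (electronic energy), 40.0 (with zero-point energy), 39.4 (enthalpy), 41.1 (free energy, harmonic, 1 atm), 40.7 (free energy, low modes after Grimme, 1 M).

The second reaction takes in two molecules. `O[C:5](O)=[O:12]` is carbonic acid: C5 bears two hydroxyl groups and a double bond to O12. `C/[CH:10]=[CH:3]\N` is an alkene whose double bond joins C10, which bears a methyl group, and C3, which bears an amino group; each of these two carbons also bears one hydrogen. Two bonds form between the molecules. C10-C5 forms from the methyl-bearing alkene carbon to the carbon of the acid, and C3-O12 forms from the amino-bearing alkene carbon to the doubly bonded oxygen. C3-C10 drops to a single bond, and C5-O12 drops to a single bond. Nothing breaks here either. The product, `C[CH:10]1[C:5](O)(O)[O:12][CH:3]1N`, is a four-membered ring made of C10, C5, O12 and C3, with single bonds all round. C5 keeps both hydroxyl groups, C3 its amino group and C10 its methyl group.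

From electronic energy to free energy, the second reaction's barrier in kcal/mol reads 33.4 (electronic energy), 34.1 (zero-point energy added), 33.3 (enthalpy), 46.9 (free energy, harmonic, 1 atm), 45.0 (free energy, low modes after Grimme, 1 M). From 1 atm to 1 M: the second reaction's free-energy barrier, in which two molecules become one saddle point, falls by 1.9 kcal/mol at 298.15 K (RT ln 24.46); the first reaction's, in which one species goes in, stays as it is. What is left of the last step once the standard state is set aside, -0.4 in the first reaction and 0.0 kcal/mol in the second, is the low modes' treatment after Grimme.

Read off the drawings, the two cases are alike in several respects. In both, the reacting atoms form a ring of four atoms at the transition state, and both products hold a ring of four. Both start from a carbon-carbon double bond that carries an amino group on one carbon and a methyl group, and in both that double bond is drawn single at the end. In both, a double bond from carbon to a heteroatom is drawn single at the end, and no bond is cut.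

They part in several respects too. The ring of the one product holds a nitrogen and keeps a double bond; the ring of the other holds an oxygen and has none. One bond is new in the ring closure, two in the addition. A cyano group appears in the one equation alone, hydroxyl groups in the other alone. The ring closure joins the two ends of one chain, while the addition joins two separate molecules. The drawings give connectivity and double-bond configuration and nothing further, and they do not rank these differences.

By the count of molecules that go in, the second reaction starts from two molecules, the first reaction from one; in neither is a hydrogen among the atoms whose bonds form or break. For the ring closure and the addition, the first reaction's barrier is the higher by 7.6 kcal/mol in electronic energy and the lower by 4.3 kcal/mol in free energy (low modes after Grimme, 1 M): the two have changed places. Where one molecule stays one and where two molecules meet in one saddle point, going from enthalpy to free energy (harmonic, 1 atm) moves the second reaction's barrier by +13.6 and the first reaction's by +1.7 kcal/mol: the second reaction's step is the higher by 11.9 kcal/mol. The open chain is one molecule and is still one structure at its saddle point, where C2-C8 forms. The first reaction: translation 0.0, rotation +0.2, vibrations +1.5 kcal/mol: together the step of +1.7 kcal/mol from enthalpy to free energy (harmonic, 1 atm). Carbonic acid and the alkene are two molecules that are one structure at the saddle point, joined through C10-C5 and C3-O12, the two bonds that form. Of the second reaction's step of +13.6 kcal/mol from enthalpy to free energy (harmonic, 1 atm), translation gives +10.8, rotation +5.4, the vibrations -2.6 kcal/mol. Between the one-molecule case and the two-molecule case, of the two steps from enthalpy to free energy, the motion of whole molecules (translation and rotation) gives +16.2 in the second reaction and +0.2 kcal/mol in the first reaction: in the second reaction the vibrations give back a part of what the lost motion costs. With carbonic acid and the alkene counted as two, the step from enthalpy to free energy is the higher for the reaction from two molecules, as in 100 of 100 pairs of this kind. At the saddle point the two partners are one structure: what were free motions of two whole molecules are vibrations of one; that costs entropy, and so free energy at 298.15 K. For the ring closure of one molecule and the addition of two, zero-point energy shifts the first reaction's barrier by -1.0 and the second reaction's by +0.7 kcal/mol; 1.7 kcal/mol lies between the two steps, and the lower one is the first reaction's.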